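Question: what happens at the labelled atoms of `COc1ccccc1[C@@H:5]1[CH2:4][C:8](=O)[N:7]1C>>COc1ccccc1[CH:5]=[CH2:4].C[N:7]=[C:8]=O`, and what margin belongs on the reaction energy of a further step of this class?

In the reactant `COc1ccccc1[C@@H:5]1[CH2:4][C:8](=O)[N:7]1C`, C5 bears a hydrogen and a benzene ring with a methoxy group ortho to C5, N7 bears a methyl group, C8 bears the carbonyl oxygen, and C4 is a methylene carbon. The step drawn here, read from left to right, is a [2+2] cycloreversion of a beta-lactam to an alkene and an isocyanate. The lactam ring of the reactant has four members, three carbons and one nitrogen.

Two molecules stand on the product side. The alkene `[CH2:4]=[CH:5]c1ccccc1OC` is the benzene ring with its methoxy group and a vinyl group, in which C5 is the carbon on the benzene ring and C4 is the methylene end. The isocyanate `C[N:7]=[C:8]=O` is methyl isocyanate: N7 lies between the methyl group and C8, and C8 lies between N7 and the oxygen, with a double bond on each side of C8.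

Two bonds break, C4-C8 and C5-N7, and they are opposite sides of the ring. No new pair of atoms is joined. C4-C5, drawn single in the lactam, rises to a double bond. N7-C8, the amide bond of the lactam, rises to a double bond. C5 is a stereocentre as drawn in the reactant and no stereocentre in the alkene.

The energies are electronic, in the gas phase; one set of geometries, optimised at B3LYP-D3(BJ)/def2-SVP, serves both levels; reaction energies are differences between the separate, relaxed molecules of the two sides. The reaction energy of this step is 16.5 kcal/mol at M06-2X/def2-TZVP, 20.0 kcal/mol at ωB97M-V/def2-TZVP: a shift of +3.5 kcal/mol. Within the class, over 46 counted steps, shifts run from +1.6 kcal/mol to +3.2 kcal/mol in eight cases of ten, with a median of +2.5 kcal/mol; this step, one of those counted, lies over that span. As to a further step of the class, add 2.5 kcal/mol to the value at M06-2X/def2-TZVP, and the result estimates that step's reaction energy at ωB97M-V/def2-TZVP, with a margin of 0.9 kcal/mol, as far as that span reaches from the median; the margin tells how well the one level can stand in for the other in this class, not how accurate either is. Worked on this step, 16.5 kcal/mol plus 2.5 kcal/mol makes 19.0 kcal/mol; the value computed at ωB97M-V/def2-TZVP is 20.0 kcal/mol, a gap of 1.0 kcal/mol, outside the margin.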